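`C[N-:8][N+:2]#[C:4]C(F)(F)F.FC(F)(F)[N:7]=[CH2:5]`

The ring in which the bonds change at the transition state holds five atoms, N8, N2, C4, N7 and C5, and they carry these labels in `C[N-:8][N+:2]#[C:4]C(F)(F)F.FC(F)(F)[N:7]=[CH2:5]>>C[N:8]1[N:2]=[C:4](C(F)(F)F)[N:7](C(F)(F)F)[CH2:5]1`.

As drawn, from left to right, this step is a 1,3-dipolar cycloaddition of a nitrile imine to an imine.

Read from the drawing, `C[N-:8][N+:2]#[C:4]C(F)(F)F` brings a chain of three atoms, with a methyl group on N8 and a trifluoromethyl group on C4. The partner `[CH2:5]=[N:7]C(F)(F)F` brings N7, which bears the second trifluoromethyl group, and the methylene end C5. Two bonds form, C4-N7 and N8-C5. N7-C5 drops to a single bond, and the product has C4-N2 drawn as a double bond.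

What is the height of the saddle point between these structures? Does that height stay a single number when the kind of energy changes, and what does each kind place there?

As a point of reference, what follows is electronic energy at ωB97M-V/def2-TZVP on geometries from B3LYP-D3(BJ)/def2-SVP in the gas phase wherever nothing else is named, with each barrier counted from the separated molecules. On that footing the calculation gives a 3.7 kcal/mol barrier in electronic energy above the separated molecules at ωB97M-V/def2-TZVP//B3LYP-D3(BJ)/def2-SVP in the gas phase.

Zero-point energy is the next term to bring in, and with it the saddle point stands at a 4.6 kcal/mol barrier in electronic energy with zero-point energy above the separated molecules at ωB97M-V/def2-TZVP//B3LYP-D3(BJ)/def2-SVP in the gas phase. The same comparison can be made with the geometry method alone: going from electronic energy to electronic energy with zero-point energy at B3LYP-D3(BJ)/def2-SVP in the gas phase moves the barrier, counted from the separated molecules, by 0.9 kcal/mol, which counts as about the same.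

Enthalpy comes next, with a 4.2 kcal/mol barrier in enthalpy above the separated molecules at ωB97M-V/def2-TZVP//B3LYP-D3(BJ)/def2-SVP in the gas phase. The corresponding comparison reads differently only in its end point: going from electronic energy to enthalpy at B3LYP-D3(BJ)/def2-SVP in the gas phase moves the barrier, counted from the separated molecules, by 0.5 kcal/mol, which counts as about the same.

The free energy is the following entry, and here the calculation has an 18.4 kcal/mol barrier in free energy (harmonic, 1 atm) above the separated molecules at ωB97M-V/def2-TZVP//B3LYP-D3(BJ)/def2-SVP in the gas phase. Going from electronic energy to free energy (harmonic, 1 atm) at B3LYP-D3(BJ)/def2-SVP in the gas phase raises the barrier, counted from the separated molecules, by 14.7 kcal/mol.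

A different treatment of the low modes gives an 18.8 kcal/mol barrier in free energy (low modes after Grimme, 1 atm) above the separated molecules at ωB97M-V/def2-TZVP//B3LYP-D3(BJ)/def2-SVP in the gas phase.

The standard state is the reference condition of a free energy, a fixed pressure for a gas or a fixed concentration for a dissolved species, at which each molecule is counted.

Referred to a molar standard state, the harmonic treatment gives a 16.5 kcal/mol barrier in free energy (harmonic, 1 M) above the separated molecules at ωB97M-V/def2-TZVP//B3LYP-D3(BJ)/def2-SVP in the gas phase. With the low modes after Grimme, that standard state gives a 16.9 kcal/mol barrier in free energy (low modes after Grimme, 1 M) above the separated molecules at ωB97M-V/def2-TZVP//B3LYP-D3(BJ)/def2-SVP in the gas phase.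

The path ends at the ring `CN1CN(C(F)(F)F)C(C(F)(F)F)=N1`.

The step has a -56.9 kcal/mol reaction energy in electronic energy between the minima at the two ends of the path at B3LYP-D3(BJ)/def2-SVP in the gas phase.

The step has a -61.1 kcal/mol reaction energy in electronic energy between the minima at the two ends of the path at ωB97M-V/def2-TZVP//B3LYP-D3(BJ)/def2-SVP in the gas phase.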